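`C[C@H](C1CC1)[c:3]1[n:7][s:4][c:1](=O)[o:2]1>>C[C@H](C1CC1)[C:3]#[N+:7][S-:4].O=[C:1]=[O:2]`

`C[C@@H](C(=O)C(F)(F)F)[c:3]1[n:7][s:4][c:1](=O)[o:2]1>>C[C@@H](C(=O)C(F)(F)F)[C:3]#[N+:7][S-:4].O=[C:1]=[O:2]`

Each of the two reactions drawn here, read from left to right, is a loss of carbon dioxide from a 1,3,4-oxathiazol-2-one to a nitrile sulfide.

The single change between the two structures is one group on the side chain: the cyclopropyl member carries a cyclopropyl ring where the trifluoroacetyl member carries a ketone carbonyl bonded to a trifluoromethyl group. Each molecule contains a five-membered ring, joined in the order C3, N7, S4, C1, O2, with an exocyclic carbonyl oxygen on C1. C3 bears the ring's one substituent, a stereogenic carbon that holds a hydrogen, a methyl group and the changed group. The changed group stands on the atom next to C3; it is bonded to no reacting atom, and its own atoms take no part in the bonds that change. In both reactions C3-O2 breaks and S4-C1 breaks, which opens the ring in two places. C1-O2 rises to a double bond, and C1 departs with O2 and the exocyclic oxygen as carbon dioxide. C3-N7 is drawn as a triple bond in the other product, and the nitrogen-sulfur link stays intact, with a formal positive charge on N7 and a formal negative charge on S4. That product is a nitrile sulfide, which keeps the side chain on C3.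

A gap is called only where it is larger than 1.0 kcal/mol; either member's barrier starts from the reactant at its lowest located minimum; the geometries come from the gas phase for both media; every barrier below is an electronic energy at B3LYP-D3(BJ)/def2-SVP.

The cyclopropyl member comes to a barrier of 32.5 kcal/mol in the gas phase, the trifluoroacetyl member to one of 34.6 kcal/mol; between the two lies a gap of 2.1 kcal/mol, the cyclopropyl member being the lower.

The barriers in a conductor-like polarizable continuum model of toluene are 31.5 kcal/mol for the cyclopropyl member and 33.8 kcal/mol for the trifluoroacetyl member, a gap of 2.3 kcal/mol with the cyclopropyl member as the lower.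

The change from the gas phase to the conductor-like model of toluene moves the cyclopropyl member's barrier by -1.0 kcal/mol and the trifluoroacetyl member's by -0.8 kcal/mol; the trifluoroacetyl member's barrier less the cyclopropyl member's makes a gap of +2.1 kcal/mol before the change and of +2.3 kcal/mol after, a move of 0.2 kcal/mol.

Taking the counted pairs of the class together, 189 pairs of 157 reactions, 0.5 kcal/mol is the median size of a barrier's move and 0.3 kcal/mol that of a gap's; eight of ten gaps move by 0.6 kcal/mol or less; counted over the 73 pairs whose gap is called in the gas phase: the same order in the conductor-like model of toluene in 63, the other order in none, too close to call in 10; this pair is one of those counted.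

For a further pair of this class, carry the gap over from the gas phase to the conductor-like model of toluene unchanged and allow 0.6 kcal/mol, which covers eight cases of ten; the barriers themselves move somewhat further: 0.5 kcal/mol in the median against 0.3 kcal/mol, less than twice as far; the 0.6 kcal/mol comes from the spread of the gaps' moves and says nothing of the error of the continuum model.

For this pair the gap's move is 0.2 kcal/mol: within the 0.6 kcal/mol that covers eight cases of ten; the cyclopropyl member has the lower barrier in the gas phase and in the conductor-like model of toluene alike: the order holds.

How often such an estimate holds was counted on some computed cases of the class; for further cases it may hold less often.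

Outside that comparison, on the same geometries, the more reliable ωB97M-V/def2-TZVP gives gas-phase barriers of 39.0 kcal/mol for the cyclopropyl member and 42.0 kcal/mol for the trifluoroacetyl member.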